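The reactant `C/C=[C:3]1\[O:2][N:9]=[CH:8]1` is a ring of four atoms as drawn: C3, O2, N9 and C8. C3 is bonded to the ring oxygen O2 and to the ring carbon C8, and it carries an exocyclic double bond to a carbon that bears a methyl group and a hydrogen. C8 carries one hydrogen and is doubly bonded to N9, and N9 is singly bonded to O2. The product `CC=[C:3]=[CH:8][N:9]=[O:2]` is an open chain, in which C3 stands in the middle of two cumulated double bonds and the chain ends in a nitroso group at N9 and O2.

Setting the two drawings side by side gives the bookkeeping of the step. One bond is cut: C3-O2 breaks, and with it the ring opens. No bond forms. The other three ring bonds stay in place and exchange their orders. C8-C3 rises to a double bond. C8-N9 drops to a single bond. N9-O2 rises to a double bond. The methyl-bearing double bond outside the ring is drawn alike on both sides. At the saddle point the reacting atoms form a ring of four atoms, the same four labelled atoms.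

The saddle point and the minima on both sides of it were optimised at B3LYP-D3(BJ)/def2-SVP in the gas phase; every other level named below is a single point on those geometries. Two questions are open. How high is the barrier to opening the ring? How does that number differ from one level to another?

A convention comes before any energy: unless something else is named, an energy here is an electronic energy at B3LYP-D3(BJ)/def2-SVP in the gas phase, and a barrier is counted from the minimum at the reactant end of the path.

The shifts come ahead of the barriers themselves, and the levels are taken in the order of their names, beginning with the same method taken without its dispersion term. In that case, going from B3LYP-D3(BJ)/def2-SVP to B3LYP/def2-SVP//B3LYP-D3(BJ)/def2-SVP, in electronic energy in the gas phase, moves the barrier, counted from the minimum at the reactant end of the path, by 0.3 kcal/mol, which counts as about the same. The next two levels carry another basis set as well as another method. For the first of them, going from B3LYP-D3(BJ)/def2-SVP to M06-2X/def2-TZVP//B3LYP-D3(BJ)/def2-SVP, in electronic energy in the gas phase, raises the barrier, counted from the minimum at the reactant end of the path, by 6.4 kcal/mol. For the second, going from B3LYP-D3(BJ)/def2-SVP to ωB97M-V/def2-TZVP//B3LYP-D3(BJ)/def2-SVP, in electronic energy in the gas phase, raises the barrier, counted from the minimum at the reactant end of the path, by 4.1 kcal/mol.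

The barriers themselves come next, in the same order of levels. At the geometry's own level the ring opening has a 38.9 kcal/mol barrier in electronic energy above the minimum at the reactant end of the path at B3LYP-D3(BJ)/def2-SVP in the gas phase. The single point lacking the dispersion term gives a 39.2 kcal/mol barrier in electronic energy above the minimum at the reactant end of the path at B3LYP/def2-SVP//B3LYP-D3(BJ)/def2-SVP in the gas phase. Next stands a 45.3 kcal/mol barrier in electronic energy above the minimum at the reactant end of the path at M06-2X/def2-TZVP//B3LYP-D3(BJ)/def2-SVP in the gas phase. The remaining level yields a 43.0 kcal/mol barrier in electronic energy above the minimum at the reactant end of the path at ωB97M-V/def2-TZVP//B3LYP-D3(BJ)/def2-SVP in the gas phase.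

What separates the closed form from the open chain in energy? At the geometry's own level the computed value is a 14.6 kcal/mol reaction energy in electronic energy between the minima at the two ends of the path at B3LYP-D3(BJ)/def2-SVP in the gas phase. The dispersion-free single point has a 14.6 kcal/mol reaction energy in electronic energy between the minima at the two ends of the path at B3LYP/def2-SVP//B3LYP-D3(BJ)/def2-SVP in the gas phase. Then comes a 16.4 kcal/mol reaction energy in electronic energy between the minima at the two ends of the path at M06-2X/def2-TZVP//B3LYP-D3(BJ)/def2-SVP in the gas phase. The series closes with a 17.1 kcal/mol reaction energy in electronic energy between the minima at the two ends of the path at ωB97M-V/def2-TZVP//B3LYP-D3(BJ)/def2-SVP in the gas phase.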